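Start with the ring in which the bonds change, for the step `Clc1ccccc1/[CH:9]=[CH:2]/[CH2:6][O:1][CH:7]=[CH2:5]>>Clc1ccccc1[C@H:9]([CH2:5][CH:7]=[O:1])[CH:2]=[CH2:6]`: at the saddle point the reacting atoms form a ring of six atoms, a boat, running C5, C7, O1, C6, C2, C9 and back to C5.

Now the reactant as drawn, `[CH2:5]=[CH:7][O:1][CH2:6]/[CH:2]=[CH:9]/c1ccccc1Cl`. O1 is an ether oxygen with two carbon neighbours. One is C7, which carries a double bond to the terminal methylene C5. The other is the methylene C6, joined to C2, and C2 carries a double bond to C9. C9 bears the chlorophenyl group, with the chlorine on the ring carbon next to the one bound to C9. So this is an allyl vinyl ether, and the step is a Claisen rearrangement.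

Read the product the same way, `[CH2:6]=[CH:2][C@@H:9]([CH2:5][CH:7]=[O:1])c1ccccc1Cl`. C9 holds four different groups: hydrogen, the chlorophenyl group, the methylene C5 and the vinyl carbon C2. C5 is joined to C7, an aldehyde carbon with O1 as its oxygen. C2 has a double bond to the terminal methylene C6.

Going from one drawing to the other, C5-C9 forms, joining the outer carbon of each double bond. O1-C6 breaks, and the ether link is gone. C7-O1 rises to a double bond and C6-C2 rises to a double bond. C5-C7 drops to a single bond and C2-C9 drops to a single bond. The count stays even: two double bonds in the chain on each side of the arrow, each shifted one atom along. No bond of the chlorophenyl group changes, and both drawings hold the same atoms.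

No structure was relaxed in a solvent: each number there rests on single points at the gas-phase geometries and is set against the gas phase; energies are electronic, at B3LYP-D3(BJ)/def2-SVP, the barrier counted from the minimum at the reactant end of the path; 0.5 kcal/mol or less counts as about the same. For this rearrangement the calculation finds a barrier of 29.7 kcal/mol in the gas phase. C6 ends as the terminal methylene of the new vinyl group. With the conductor-like model, acetonitrile lowers the barrier by 1.4 kcal/mol; toluene lowers it by 0.8 kcal/mol. C5 ends as a methylene between C9 and C7. With SMD, acetonitrile lowers the barrier by 0.9 kcal/mol; toluene lowers it by 0.5 kcal/mol: the second counts as about the same as in the gas phase. For each solvent the two continuum models, the conductor-like one and SMD, give barriers within 0.5 kcal/mol of each other. By charge is meant the IAO charge. The labelled atoms are C5, C7, O1, C6, C2 and C9 as drawn, and at them C5-C9 forms, O1-C6 breaks, C7-O1 rises to a double bond, C6-C2 rises to a double bond, C5-C7 drops to a single bond and C2-C9 drops to a single bond. At the transition state the labelled atoms bear 0.16 e more charge, signs aside, than at the reactant end of the path. Take 100 steps computed alike whose labelled atoms bear over 0.10 e more charge, signs aside, at the transition state: acetonitrile in the conductor-like model lowers the barrier in 64 of them, leaves it about the same in 20 and raises it in 16; this step is among the 64 with the lower barrier; in SMD acetonitrile lowers this step's barrier.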